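`[N-:6]=[N+:1]=[O:5].COc1ccc([C:2]#[CH:8])cc1>>COc1ccc(-[c:2]2[o:5][n:1][n:6][cH:8]2)cc1`

`[N-:6]=[N+:1]=[O:5].FC(F)(F)c1ccc([C:2]#[CH:8])cc1>>FC(F)(F)c1ccc(-[c:2]2[o:5][n:1][n:6][cH:8]2)cc1`

The pair shown is made of two reactions of a single class: each time, from left to right as drawn, a 1,3-dipolar cycloaddition of nitrous oxide to an alkyne.

Both the 4-methoxyphenyl member and the 4-(trifluoromethyl)phenyl member start from nitrous oxide, drawn as the open chain N6, N1, O5 with a negative formal charge on N6 and a positive one on N1, and from an aryl alkyne whose triple bond joins C2 to C8, with hydrogen on C8. The left-hand side of each member holds these two separate molecules; the right-hand side holds a single molecule, in which C2, O5, N1, N6 and C8 make up a five-membered ring. The changes are the same in both members. O5-C2 forms and N6-C8 forms, and these two new bonds close the ring. The triple bond C2-C8 is gone, and C2 and C8 stand as neighbours in the ring. O5-N1, drawn double on the left-hand side, drops to a single bond, and the two formal charges are gone. The one group that is changed is the aryl group on C2: 4-methoxyphenyl in one member, 4-(trifluoromethyl)phenyl in the other. It sits directly on C2, an atom whose bonds change: on the left-hand side on the alkyne carbon, on the right-hand side on the ring carbon bonded to O5 and C8. Within that group, the methoxy or trifluoromethyl substituent stands further off, para on the phenyl ring, across from the carbon bonded to C2.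

Two reaction energies within 1.0 kcal/mol of each other are too close to call; otherwise the more negative one is named as the lower; for both members the reaction energy is taken between the separate, relaxed molecules of the two sides, right-hand side less left-hand side; neither the kind of energy nor the medium changes: each number is an electronic reaction energy in the gas phase; the structures of reactants and products were optimised once, at B3LYP-D3(BJ)/def2-SVP, and both levels use them.

The reaction energies at B3LYP-D3(BJ)/def2-SVP are -46.8 kcal/mol (the 4-methoxyphenyl member) and -45.3 kcal/mol (the 4-(trifluoromethyl)phenyl member): the 4-methoxyphenyl member is lower in reaction energy by 1.5 kcal/mol.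

At B3LYP-D3(BJ)/def2-TZVP, -41.1 kcal/mol is computed as the reaction energy of the 4-methoxyphenyl member, -39.6 kcal/mol as that of the 4-(trifluoromethyl)phenyl member, so that the 4-methoxyphenyl member lies 1.5 kcal/mol lower.

On paper, the 4-(trifluoromethyl)phenyl member's reaction forwards and the 4-methoxyphenyl member's backwards add up to an exchange, whose energy is the 4-(trifluoromethyl)phenyl member's reaction energy less the 4-methoxyphenyl member's.

Between B3LYP-D3(BJ)/def2-SVP and B3LYP-D3(BJ)/def2-TZVP the shifts in reaction energy are +5.7 kcal/mol for the 4-methoxyphenyl member, +5.7 kcal/mol for the 4-(trifluoromethyl)phenyl member: the difference stays at +1.5 kcal/mol, the same to the tenth.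

For 30 counted pairs from 31 reactions of the class, signs aside, the median is 5.7 kcal/mol for a reaction energy's shift and 0.3 kcal/mol for a difference's change, and 0.5 kcal/mol bounds the change in eight pairs out of ten; of 13 pairs with a lower member at B3LYP-D3(BJ)/def2-SVP, that member is still the lower at B3LYP-D3(BJ)/def2-TZVP in 12, the other one in none, and the call is too close in 1; this pair was itself counted for the class.

If a pair is a new one of this class, estimate the difference at B3LYP-D3(BJ)/def2-TZVP by the one at B3LYP-D3(BJ)/def2-SVP; eight times out of ten the two lie within 0.5 kcal/mol; in 12 of the 13 ranked pairs the lower member stays the same; for a single reaction energy the median shift is 5.7 kcal/mol: at least twice a difference's 0.3 kcal/mol; whether either level is right in itself, these counts do not say.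

The rule holds exactly here: the difference is the same to the tenth at both settings; the ranking is the same both times: the 4-methoxyphenyl member lies lower at B3LYP-D3(BJ)/def2-SVP and at B3LYP-D3(BJ)/def2-TZVP.

How often such an estimate holds was counted on some computed cases of the class; for further cases it may hold less often.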